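`[CH3:1][OH:6].CCOC(C)(C)[CH:4]=[O:9]`

C1 in `[CH3:1][OH:6]` bears the hydroxyl oxygen O6, which carries H6, and H1 is one of the hydrogens on C1. C4 in `CCOC(C)(C)[CH:4]=[O:9]` is an aldehyde carbon, double-bonded to O9, and its neighbour is a quaternary carbon with two methyl groups and an ethoxy group. The reaction as drawn is `[CH3:1][OH:6].CCOC(C)(C)[CH:4]=[O:9]>>[CH2:1]=[O:6].CCOC(C)(C)[CH2:4][OH:9]`. The step drawn here, read from left to right, is an uncatalysed transfer of two hydrogens from an alcohol to a carbonyl group. Two bonds form, H1-C4 and H6-O9, and two break, H1-C1 and O6-H6. C1-O6 rises to a double bond and C4-O9 drops to a single bond.

The forecaster reasoned that no metal or acid would polarise the carbonyl group at C4. It expected the full cost of moving H1 as a hydride onto C4 to fall on one transition state, and it judged that cost expensive. The forecaster thought that the step would be uphill because the substituted carbonyl group would be given up. It reasoned that an uphill step should have a late transition state. The forecaster thought that H6 would be the easier particle to move between two oxygens, so O6-H6 should change before H1-C4. It expected the path to run in one stage through one transition state.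

For what follows, the level is B3LYP-D3(BJ)/def2-SVP in the gas phase and the energies are given in electronic energy, unless something else is named; a barrier is counted from the complex of the two partners. By bond order is meant the Wiberg bond order in the IAO basis. Along the path the atoms to watch are H1, between C1 and C4, and H6, between O6 and O9. In the calculation, at 2% of the stretch of the path in which the bonds change the electronic energy at B3LYP-D3(BJ)/def2-SVP in the gas phase is 8.3 kcal/mol above the complex of the two partners, with H1-C4 at 1.93 Å (bond order 0.05), H6-O9 at 1.69 Å (0.09), H1-C1 at 1.11 Å (0.89), O6-H6 at 0.97 Å (0.78).

Where does the transition state lie? The transition state lies at 49% of the stretch of the path in which the bonds change. For H1 and H6 at this point, at 49% of the stretch of the path in which the bonds change the electronic energy at B3LYP-D3(BJ)/def2-SVP in the gas phase is 28.6 kcal/mol above the complex of the two partners, with H1-C4 at 1.33 Å (bond order 0.47), H6-O9 at 1.19 Å (0.44), H1-C1 at 1.35 Å (0.46), O6-H6 at 1.20 Å (0.43). The climb to this point comes out as a barrier of 33.3 kcal/mol in electronic energy above the complex of the two partners at ωB97M-V/def2-TZVP//B3LYP-D3(BJ)/def2-SVP in the gas phase. Beside it stands a barrier of 28.6 kcal/mol in electronic energy above the complex of the two partners at B3LYP-D3(BJ)/def2-SVP in the gas phase. The blind forecast of 38.0 kcal/mol for the barrier in electronic energy above the complex of the two partners at B3LYP-D3(BJ)/def2-SVP in the gas phase was 9.4 kcal/mol too high.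

Do O6-H6 and H1-C4 change together or one after the other? The blind forecast that O6-H6 would change before H1-C4 along the path stays open: the calculation does not settle it. At the transition state, H1-C4, H6-O9, H1-C1 and O6-H6 are about equally far along. Turning to the bond orders at this point, the blind forecast that the transition state would be late does not hold: the four forming and breaking bonds have made 51% of their change in bond order at the transition state, on average: by that measure (under 40% early, over 60% late) it is central; where it lies on the way, in per cent of the stretch, is another measure. The blind forecast that the path would run in one stage holds: the path runs in one stage.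

At 49% of the stretch of the path in which the bonds change the path is not yet at its end: the energy there lies 23.5 kcal/mol above the minimum at the product end of the path. The step as a whole comes with a 5.1 kcal/mol reaction energy in electronic energy between the minima at the two ends of the path at B3LYP-D3(BJ)/def2-SVP in the gas phase.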